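`C[C:1]#[N+:3][C-:9](c1cccc(C#N)c1)[CH:4]=[CH2:5]>>C[C:1]1=[N:3][C:9](c2cccc(C#N)c2)=[CH:4][CH2:5]1`

`CO[C-:9]([CH:4]=[CH2:5])[N+:3]#[C:1]C>>CO[C:9]1=[CH:4][CH2:5][C:1](C)=[N:3]1`

One class holds both reactions shown: taken from left to right as drawn, either one is a 1,5-electrocyclisation of a C-vinyl nitrile ylide.

One group is swapped between the two reactions: the 3-cyanophenyl member has a 3-cyanophenyl ring on C9, and the methoxy member has a methoxy group there. The left-hand side of each reaction is an open chain. C1 holds a triple bond to N3, which bears the plus charge; N3 is joined to C9, which bears the minus charge; and C9 carries the vinyl unit, C4 and C5. The right-hand side of each reaction is a neutral five-membered ring. A new bond, C1-C5, closes that ring. C1-N3, a triple bond on the left, is a double bond on the right. C4-C5 drops to a single bond, and C9-C4 rises to a double bond. No pair of bonded atoms comes apart, and the formal charges on N3 and C9 are gone. The changed group stands on C9 on both sides, directly on an atom whose bonds change. In the ring, C9 lies between N3 and C4, and it is neither end of C1-C5. In the 3-cyanophenyl member, a ring carbon is bonded to C9 and the cyano group sits further off on that ring. In the methoxy member, oxygen is bonded to C9 and its methyl sits further off.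

Reactants and products keep the structures optimised at B3LYP-D3(BJ)/def2-SVP, at whichever level their energy is computed; neither the kind of energy nor the medium changes: each number is an electronic reaction energy in the gas phase; lower means further towards the negative; at 1.0 kcal/mol or less apart, two reaction energies are too close to call; for both members the reaction energy is taken between the reactant and the product, each at its lowest located minimum, right-hand side less left-hand side.

At B3LYP/def2-SVP, -42.7 kcal/mol is computed as the reaction energy of the 3-cyanophenyl member, -44.9 kcal/mol as that of the methoxy member; the two differ by 2.2 kcal/mol, with the methoxy member the lower.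

At B3LYP-D3(BJ)/def2-SVP the reaction energy of the 3-cyanophenyl member is -43.0 kcal/mol and that of the methoxy member -45.8 kcal/mol, so that the methoxy member lies 2.8 kcal/mol lower.

The methoxy member's reaction energy less the 3-cyanophenyl member's equals the energy of an exchange on paper, in which the methoxy member's reaction runs forwards and the 3-cyanophenyl member's backwards.

The 3-cyanophenyl member's reaction energy shifts by -0.3 kcal/mol between B3LYP/def2-SVP and B3LYP-D3(BJ)/def2-SVP; the methoxy member's shifts by -0.9 kcal/mol; the difference reads -2.2 kcal/mol at B3LYP/def2-SVP and -2.8 kcal/mol at B3LYP-D3(BJ)/def2-SVP and so changes by 0.6 kcal/mol.

Within the class (112 counted pairs from 98 reactions), by size, reaction energies shift by 0.9 kcal/mol in the median and differences change by 0.5 kcal/mol; eight in ten differences change by no more than 1.0 kcal/mol; a lower member is named at B3LYP/def2-SVP in 85 pairs; at B3LYP-D3(BJ)/def2-SVP that member stays lower in 77, gives way in none, and the call is too close in 8; that count includes this pair.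

If a further pair from the class is to be judged, estimate the difference at B3LYP-D3(BJ)/def2-SVP by the one at B3LYP/def2-SVP; eight times out of ten the two lie within 1.0 kcal/mol; the lower member stays the lower in 77 of 85 pairs that can be ranked; the 0.5 kcal/mol of a difference compares with 0.9 kcal/mol for a reaction energy on its own: larger, though not double; the accuracy of either level is not what these counts test.

This pair's own difference changes by 0.6 kcal/mol between the two settings, within the rule's 1.0 kcal/mol; and the methoxy member keeps the lower reaction energy from B3LYP/def2-SVP to B3LYP-D3(BJ)/def2-SVP.

How often such an estimate holds was counted on some computed cases of the class; for further cases it may hold less often.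

The reaction energies are better taken from ωB97M-V/def2-TZVP, which on the same geometries gives -52.5 kcal/mol for the 3-cyanophenyl member and -54.4 kcal/mol for the methoxy member.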